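`NC(=O)[C@@H]1C[C@@H:2]2[CH:1]=[N:6][C@H:5]1[N:4]=[N:9]2>>NC(=O)[C@@H]1C[CH:2]=[CH:1][N:6]=[CH:5]1.[N:9]#[N:4]`

`C1C[C@H:5]2[N:4]=[N:9][C@@H:2]1[CH:1]=[N:6]2>>C1C[CH:5]=[N:6][CH:1]=[CH:2]1.[N:9]#[N:4]`

Read from left to right, both reactions drawn here are of one class: each is a retro-Diels-Alder loss of dinitrogen from the bridged adduct of an azine and an alkene or allene.

The single change between the two structures is one substituent: the carbamoyl member carries a carbamoyl group on a ring carbon where the hydrogen member carries a hydrogen atom. Each reactant is a bridged bicycle with bridgeheads C2 and C5, joined by three two-atom bridges. One bridge is C1 and N6, linked by a double bond; another is N9 and N4, also linked by a double bond; the third is a pair of saturated carbons. In both members, C2-N9 and N4-C5 break, and no bond forms between atoms that were apart. N9-N4 becomes the triple bond of dinitrogen, C2-C1 rises to a double bond, C5-N6 rises to a double bond, and N6-C1 drops to a single bond. The carbamoyl group stands on the saturated bridge carbon bonded to C5, next to an atom with a breaking bond; the methylene carbon of that bridge is bonded to C2. The atoms of the group belong to none of the bonds that change. Each member gives dinitrogen and a six-membered ring that holds N6 as its one nitrogen, along with two saturated carbons.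

One set of geometries, from the gas phase, serves both media; the kind of energy and the level stay the same throughout: electronic energy, at B3LYP-D3(BJ)/def2-SVP; gaps of 1.0 kcal/mol or less are left uncalled; for either member a barrier is the height above the reactant at its lowest located minimum.

In the gas phase, the carbamoyl member has a barrier of 8.3 kcal/mol and the hydrogen member one of 7.7 kcal/mol; at 0.6 kcal/mol apart the two are too close to call.

The carbamoyl member comes to a barrier of 8.4 kcal/mol in a conductor-like polarizable continuum model of acetonitrile, the hydrogen member to one of 9.7 kcal/mol; the gap is 1.3 kcal/mol, and the lower barrier is the carbamoyl member's.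

Set against the gas phase, the conductor-like model of acetonitrile moves the carbamoyl member's barrier by +0.1 kcal/mol and the hydrogen member's by +2.0 kcal/mol; the gap, the hydrogen member's barrier less the carbamoyl member's, goes from -0.6 kcal/mol to +1.3 kcal/mol: a move of 1.9 kcal/mol.

Taking the counted pairs of the class together, 416 pairs of 385 reactions, the same change of medium moves a barrier by 1.7 kcal/mol in the median and a pair's gap by 0.1 kcal/mol, sizes without sign; eight of ten gaps move by 0.3 kcal/mol or less; taken over the 71 pairs whose gap is called in the gas phase: the same order in the conductor-like model of acetonitrile in 44, the other order in none, too close to call in 27; this pair is among those counted.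

If a further pair of this class is in question, the gap in the gas phase carries over to the conductor-like model of acetonitrile as it is, within 0.3 kcal/mol in eight cases of ten; the barriers themselves move at least twice as far: 1.7 kcal/mol in the median against 0.1 kcal/mol; the 0.3 kcal/mol comes from the spread of the gaps' moves and says nothing of the error of the continuum model.

The gap of this pair moves by 1.9 kcal/mol, which lies beyond the 0.3 kcal/mol that covers eight cases of ten; and an order that cannot be called in the gas phase is called in the conductor-like model of acetonitrile: the lower barrier is the carbamoyl member's.

How often such an estimate holds was counted on some computed cases of the class; for further cases it may hold less often.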